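The bonds to be made in `C/[N+:8]([CH2-:1])=[CH:3]/C#N.C[Si](C)(C)[C:9]#[CH:7]>>C[Si](C)(C)[C:9]1=[CH:7][C@@H:3](C#N)[N:8](C)[CH2:1]1` are C3-C7 and C1-C9. As drawn, from left to right, this step is a 1,3-dipolar cycloaddition of an azomethine ylide to an alkyne. The ylide has a chain of three atoms, C1, N8 and C3. C1 is a methylene end with a formal negative charge; N8 bears a methyl group and a formal positive charge; C3 carries one hydrogen and a cyano group, and a double bond joins it to N8. The alkyne is trimethylsilylacetylene: C9 bears the trimethylsilyl group, and C7, its terminal carbon, bears one hydrogen. On the product side stands one neutral molecule with a five-membered ring. Its ring atoms are N8, C1, C9, C7 and C3. The new bond C3-C7 joins the cyano-bearing carbon to the hydrogen-bearing alkyne carbon, and the new bond C1-C9 joins the methylene carbon to the silicon-bearing carbon. C7-C9, a triple bond in the alkyne, is a double bond in the ring. The double bond at N8 is gone: N8 has three single bonds in the product, to C1, C3 and its methyl group, and neither formal charge remains. C3 is a stereocentre in the product, drawn with one configuration. Electronic energies in the gas phase are used throughout; reaction energies are differences between the separate, relaxed molecules of the two sides; one set of geometries, optimised at B3LYP-D3(BJ)/def2-SVP, serves both levels. The reaction energy of this step is -66.8 kcal/mol at B3LYP-D3(BJ)/def2-SVP, -59.6 kcal/mol at B3LYP-D3(BJ)/def2-TZVP; that is a shift of +7.2 kcal/mol. Among the 482 steps counted for this class, the same change of level shifts the reaction energy by +7.2 kcal/mol in the median, by +5.8 kcal/mol to +8.2 kcal/mol in eight of ten; this step, one of those counted, lies inside that span. For a further step of this class, its reaction energy at B3LYP-D3(BJ)/def2-SVP plus 7.2 kcal/mol stands for the one at B3LYP-D3(BJ)/def2-TZVP; the margin is 1.4 kcal/mol, that span's farthest reach from its median; that margin is on the change of level alone. On this step -66.8 kcal/mol plus 7.2 kcal/mol gives -59.6 kcal/mol, which is the value computed at B3LYP-D3(BJ)/def2-TZVP to the tenth.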